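Piperidine, cyclopropane and benzene rings make up this molecule, joined through a carbamate and a sulfonamide. `c1c(cc([C@H]2CCC[C@@H](C3(OC([N:1]4[CH2:4][CH2:5][C:6]([OH:2])([CH2:3][CH2:8]4)[CH:7]4CC4)=O)CC3)N2S(=O)(c2ccc(Cl)cc2)=O)cc1)F` A single cyclopropane carbon carries the carbamate oxygen and also a ring carbon of the first piperidine, the one beside its nitrogen. That piperidine bears a fluorophenyl group on the other carbon beside the nitrogen, and its nitrogen carries a sulfonyl group with a chlorophenyl ring. OrbMol v2 (a neural network potential) provided the energies and structures. The carbamate carbonyl sits on N1 of the second piperidine, whose ring runs N1-C4-C5-C6-C3-C8 and closes back on N1. C4 and C8 flank the nitrogen, while C5 and C3 flank C6, the ring carbon opposite N1. C6 is the only substituted carbon of this ring, and it carries the hydroxyl oxygen O2 and C7, a member of a cyclopropyl group. What happens here is a piperidine ring passing out of its chair. Which minima does the ring connect, and where do O2 and C7 point at the start? Does N1 stay planar along the way? How far does the ring pucker, and how much energy does the motion take? A chair stands at the start and a twist-boat at the end. In the chair, O2 on C6 is axial and C7 on C6 is equatorial. The path starts from this chair, which need not be the lower one. The angle sum at N1 moves from about 360° through 360° in the transition structure to about 355°. The total pucker of the ring goes from 0.53 Å in the chair to 0.60 Å at the saddle point and to 0.76 Å in the twist-boat. Barriers count from the first minimum, in gas-phase electronic energy, if nothing else is said. The forward step costs a 12.2 kcal/mol barrier in electronic energy. The barrier comes from a single starting conformer. Counted from the start, the final form is 3.0 kcal/mol higher in electronic energy. The final form then faces a barrier of 9.2 kcal/mol in electronic energy for the way back. The potential imitates ωB97M-V with def2-TZVPD. The same forward step carries a barrier of 12.2 kcal/mol in free energy at 298 K, Grimme's treatment of low modes, and in free energy at 298 K the end lies at 3.4 kcal/mol against the start. This is the first leg of a ring inversion; the way on to the other chair was not computed.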